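`C[C@:9]1(c2ccncc2)[CH2:6][O:5][C:3]1=O>>C[C:9](c1ccncc1)=[C:3]=O.[CH2:6]=[O:5]`

`C[C@:9]1(C2OCCO2)[CH2:6][O:5][C:3]1=O>>C[C:9](C1OCCO1)=[C:3]=O.[CH2:6]=[O:5]`

Each of the two reactions drawn here, read from left to right, is a [2+2] cycloreversion of a beta-lactone to a ketene and a carbonyl compound.

The single change between the two structures is the group on C9: a pyridine ring joined through the carbon opposite its nitrogen in the 4-pyridyl member, and a cyclic acetal ring joined through the carbon between its two oxygens in the 1,3-dioxolan-2-yl member. Everything else is common to the two reactants. Each holds a four-membered ring, a lactone with one oxygen in the ring and a carbonyl group on it. The ring atoms run C3, C9, C6, O5: C3 is the carbonyl carbon, C6 a methylene carbon, and C9 a quaternary carbon that also carries a methyl group. In both reactions C9-C6 breaks and O5-C3 breaks, while C9-C3 rises to a double bond and C6-O5 rises to a double bond. The changed group therefore stands directly on a reacting atom, one that loses a bond to C6, and the atoms of its own ring keep all their bonds. The products are formaldehyde, from C6 and O5, and a ketene in which C3 keeps its carbonyl oxygen and C9 keeps its methyl group and the changed group.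

Which barrier is the lower is said only for gaps over 1.0 kcal/mol; both members' barriers are counted from the reactant at its lowest located minimum; the barriers are given at B3LYP-D3(BJ)/def2-SVP, in the gas phase, all of them; one set of geometries, from B3LYP-D3(BJ)/def2-SVP, serves both kinds of energy, and the harmonic frequencies come from there too; a free energy here means 298.15 K and an ideal gas at 1 atm for every molecule.

The barriers in electronic energy are 57.0 kcal/mol for the 4-pyridyl member and 59.8 kcal/mol for the 1,3-dioxolan-2-yl member; the 4-pyridyl member's is the lower by 2.8 kcal/mol.

In free energy the calculation gives 52.2 kcal/mol for the 4-pyridyl member and 55.6 kcal/mol for the 1,3-dioxolan-2-yl member: the two lie 3.4 kcal/mol apart, and the 4-pyridyl member has the lower barrier.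

Between electronic energy and free energy the two barriers move by -4.8 kcal/mol (the 4-pyridyl member) and -4.2 kcal/mol (the 1,3-dioxolan-2-yl member); with its sign, as the 1,3-dioxolan-2-yl member's barrier less the 4-pyridyl member's, the gap reads +2.8 kcal/mol and then +3.4 kcal/mol: a move of 0.6 kcal/mol.

Over 170 counted pairs, made of 138 reactions of this class, the median size of a barrier's move is 3.4 kcal/mol, that of a gap's move 0.5 kcal/mol; 0.8 kcal/mol or less is the move of eight gaps in ten; 129 of the pairs have a gap that is called in electronic energy: in free energy the order is kept in 115 of these, turned round in none and too close to call in 14; this pair is among those counted.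

Where a further pair of the class comes in, the estimate of the gap in free energy is the gap in electronic energy, to within 0.8 kcal/mol in eight cases of ten; against a gap's 0.5 kcal/mol, a barrier's own median move is 3.4 kcal/mol: twice as much or more; what is counted is what the change of the kind of energy does to a pair's gap, not the error of the harmonic treatment.

This pair's gap moves by 0.6 kcal/mol, within the allowance of 0.8 kcal/mol; the order of the two holds, with the 4-pyridyl member the lower in electronic energy as in free energy.

How often such an estimate holds was counted on some computed cases of the class; for further cases it may hold less often.

With the geometries unchanged, a better level, ωB97M-V/def2-TZVP, gives electronic barriers of 64.2 kcal/mol for the 4-pyridyl member and 63.2 kcal/mol for the 1,3-dioxolan-2-yl member. By those values the two barriers are too close to rank. In free energy, by the same corrections as above, they become 59.4 kcal/mol for the 4-pyridyl member and 59.0 kcal/mol for the 1,3-dioxolan-2-yl member, so there the two barriers are too close to rank.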